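Read from the structures, the reacting ends carry a bare oxygen and a bare nitrogen on one side and a hydrogen and a methylene group on the other: `[N-:2]=[N+:9]=[O:8].Brc1ccc(C[C:5]#[CH:3])cc1>>Brc1ccc(C[c:5]2[n:2][n:9][o:8][cH:3]2)cc1`. The step drawn here, read from left to right, is a 1,3-dipolar cycloaddition of nitrous oxide to an alkyne. Nitrous oxide is a chain of three atoms, with O8 and N2 each drawn double-bonded to the central N9. N9 carries the positive formal charge and N2 the negative one, and neither end atom bears a substituent. The partner is a terminal alkyne: C3 carries the hydrogen, and C5 carries a methylene group, which links the triple bond to a benzene ring with a bromine para to that methylene. Two bonds form, each joining an end of nitrous oxide to an alkyne carbon. O8-C3 forms at the carbon that bears the hydrogen, and N2-C5 forms at the carbon that bears the methylene group. The C3-C5 triple bond and the two double bonds at N9 become bonds of the product's ring, which holds one oxygen, two nitrogens and two carbons. The product as drawn carries no formal charges. The level is B3LYP-D3(BJ)/def2-SVP throughout, and the kind of energy is electronic; the structures are the gas-phase ones throughout, and a solvent model is laid on them in single-point calculations; each barrier stands above the separated molecules. The barrier of this step is 23.6 kcal/mol in the gas phase, 25.1 kcal/mol in a conductor-like polarizable continuum model of acetonitrile; the shift with the change of medium is +1.5 kcal/mol. With 99 steps of this class counted, this change of medium moves the barrier by +1.7 kcal/mol in the median; +1.3 kcal/mol to +2.3 kcal/mol covers eight of ten steps; this step belongs to those counted and lies within that span. Where a further step of this class comes in, the barrier in the conductor-like model of acetonitrile is estimated as the one in the gas phase plus 1.7 kcal/mol; the margin on that is 0.6 kcal/mol, the farthest that the span runs from its median; that margin is on the change of medium alone. For the step at hand, 23.6 kcal/mol plus 1.7 kcal/mol gives 25.3 kcal/mol, beside 25.1 kcal/mol computed in the conductor-like model of acetonitrile; the gap, 0.2 kcal/mol, lies inside the margin; without the 1.7 kcal/mol of the rule the gap is 1.5 kcal/mol.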